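What do the drawn structures alone say? In `CC[N+:5](=[CH2:8])[O-:2]` the nitrogen N5 carries an ethyl group, a formal positive charge, a double bond to the methylene carbon C8 and a single bond to O2, which bears the formal negative charge. In `FC(F)(F)[C:6]#[CH:1]` the triple bond joins C1, which holds only a hydrogen, to C6, which holds the trifluoromethyl group. The product `CC[N:5]1[CH2:8][CH:1]=[C:6](C(F)(F)F)[O:2]1` is a ring in which C8 is bonded to C1 and O2 to C6. Two bonds form, then: C8-C1 is a new bond, and O2-C6 is a new bond. C8-N5 drops to a single bond, and the triple bond between C1 and C6 is drawn as a double bond in the product. At the saddle point the reacting atoms form a ring of five atoms.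

The saddle point and the minima on both sides were optimised at B3LYP-D3(BJ)/def2-SVP in the gas phase; each other level is a single point on those structures. What has to be settled before any energy is quoted? The convention: unless something else is named, an energy here is an electronic energy at B3LYP-D3(BJ)/def2-SVP in the gas phase, and a barrier is counted from the separated molecules.

How high is the barrier at the level of the geometries, and what does each other level make of the very same structures? In answer, keeping the structures of the saddle point and of the minima on both sides as B3LYP-D3(BJ)/def2-SVP gave them, the barrier in electronic energy above the separated molecules in the gas phase is 3.3 kcal/mol at B3LYP-D3(BJ)/def2-SVP, 2.6 kcal/mol at B3LYP-D3(BJ)/6-31G(d), 8.6 kcal/mol at B3LYP-D3(BJ)/def2-TZVP, 4.3 kcal/mol at M06-2X/6-31G(d), 8.6 kcal/mol at ωB97M-V/def2-TZVP and 10.9 kcal/mol at ωB97X-D/def2-TZVP.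

What does the ring closure give back? At the level of the geometries the step has a reaction energy of -54.2 kcal/mol in electronic energy between the separate, relaxed molecules of the two sides at B3LYP-D3(BJ)/def2-SVP in the gas phase. With the second basis set one finds a reaction energy of -56.2 kcal/mol in electronic energy between the separate, relaxed molecules of the two sides at B3LYP-D3(BJ)/6-31G(d)//B3LYP-D3(BJ)/def2-SVP in the gas phase, and with the third a reaction energy of -46.2 kcal/mol in electronic energy between the separate, relaxed molecules of the two sides at B3LYP-D3(BJ)/def2-TZVP//B3LYP-D3(BJ)/def2-SVP in the gas phase. Next stands a reaction energy of -60.9 kcal/mol in electronic energy between the separate, relaxed molecules of the two sides at M06-2X/6-31G(d)//B3LYP-D3(BJ)/def2-SVP in the gas phase. The remaining two levels yield a reaction energy of -54.2 kcal/mol in electronic energy between the separate, relaxed molecules of the two sides at ωB97M-V/def2-TZVP//B3LYP-D3(BJ)/def2-SVP in the gas phase and a reaction energy of -52.3 kcal/mol in electronic energy between the separate, relaxed molecules of the two sides at ωB97X-D/def2-TZVP//B3LYP-D3(BJ)/def2-SVP in the gas phase.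

How far does each barrier stand from that of the geometries' own level? Taking the levels in the same order, going from B3LYP-D3(BJ)/def2-SVP to B3LYP-D3(BJ)/6-31G(d)//B3LYP-D3(BJ)/def2-SVP, in electronic energy in the gas phase, moves the barrier, counted from the separated molecules, by 0.7 kcal/mol, which counts as about the same. Going from B3LYP-D3(BJ)/def2-SVP to B3LYP-D3(BJ)/def2-TZVP//B3LYP-D3(BJ)/def2-SVP, in electronic energy in the gas phase, raises the barrier, counted from the separated molecules, by 5.3 kcal/mol. Going from B3LYP-D3(BJ)/def2-SVP to M06-2X/6-31G(d)//B3LYP-D3(BJ)/def2-SVP, in electronic energy in the gas phase, moves the barrier, counted from the separated molecules, by 1.0 kcal/mol, which counts as about the same. Going from B3LYP-D3(BJ)/def2-SVP to ωB97M-V/def2-TZVP//B3LYP-D3(BJ)/def2-SVP, in electronic energy in the gas phase, raises the barrier, counted from the separated molecules, by 5.3 kcal/mol. Going from B3LYP-D3(BJ)/def2-SVP to ωB97X-D/def2-TZVP//B3LYP-D3(BJ)/def2-SVP, in electronic energy in the gas phase, raises the barrier, counted from the separated molecules, by 7.6 kcal/mol.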